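At the reactant end of the path stands a carbene, and the reaction as drawn is `COC(OC)[CH2:6][C:4]Cl>>COC(OC)/[CH:6]=[CH:4]\Cl`. Take the left side atom by atom. C4 carries the chlorine and has one other neighbour, C6, which gives it two bonded neighbours and no hydrogen. C6 has four bonded neighbours: two hydrogens, one of them named H6, then C4, and a carbon that bears two methoxy groups. Neither side of the drawing has a ring; the three carbons form an open chain.

On the right side, C4 has three bonded neighbours: the chlorine, C6 and the former H6. C6 also has three: its remaining hydrogen, C4 and the carbon with the methoxy groups. The drawing leaves the chlorine on C4 and both methoxy groups on their carbon.

As drawn, from left to right, this step is a 1,2-shift of hydrogen in a singlet carbene.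

H6 is the atom to watch. H6-C4 forms and H6-C6 breaks. C6-C4 rises to a double bond.

To follow these atoms along the path, two conventions are needed. Barriers are counted from the minimum at the reactant end of the path; unless something else is named they are given in electronic energy, in the gas phase, at B3LYP-D3(BJ)/def2-SVP. Also, by bond order is meant the Wiberg bond order in the IAO basis. Where does H6 stand between C6 and C4? 1% into the stretch of the path in which the bonds change, the electronic energy at B3LYP-D3(BJ)/def2-SVP in the gas phase stands at 1.7 kcal/mol above the minimum at the reactant end of the path; H6-C4 is 1.88 Å long (bond order 0.08), H6-C6 is 1.13 Å long (0.83).

With H6 still the atom in view, where does the transition state lie? The transition state lies at 52% of the stretch of the path in which the bonds change. Along the path the bonds change in one stage.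

How high is the transition state? The calculation puts it at a barrier of 11.8 kcal/mol in electronic energy above the minimum at the reactant end of the path at B3LYP-D3(BJ)/def2-SVP in the gas phase, and beside that stands a barrier of 11.5 kcal/mol in electronic energy above the minimum at the reactant end of the path at ωB97M-V/def2-TZVP//B3LYP-D3(BJ)/def2-SVP in the gas phase.

How far have the bond changes come at the transition state? Judged by how far the bond changes have come at the transition state, 46% on average (under 40% early, over 60% late), the transition state is central; the per cent of the stretch says where it lies on the way, which is another measure.

Where does H6 stand on the product side of the transition state? 71% into the stretch of the path in which the bonds change, the electronic energy at B3LYP-D3(BJ)/def2-SVP in the gas phase stands at 5.8 kcal/mol above the minimum at the reactant end of the path; H6-C4 is 1.21 Å long (bond order 0.70), H6-C6 is 1.48 Å long (0.22). The point at 71% of that stretch is not the path's end: its energy stands 64.4 kcal/mol above the minimum at the product end of the path. The calculation gives a reaction energy of -58.6 kcal/mol in electronic energy between the minima at the two ends of the path at B3LYP-D3(BJ)/def2-SVP in the gas phase.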